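What has to happen to the bonds in `COC[C:3](=[O:5])[CH2:8][B:4](C)C>>COC[C:3]([O:5][B:4](C)C)=[CH2:8]`, and how high is the barrier of this step?

B4-O5 has to be made and B4-C8 has to be broken. As drawn, from left to right, this step is a 1,3-shift of boron from carbon to oxygen in an alpha-boryl ketone.

Take the reactant atom by atom. It is a ketone, and C3 is its carbonyl carbon, joined by a double bond to O5. C3 has two further neighbours. One is C8, a methylene carbon with two hydrogens. The other is the carbon of a methoxymethyl group, an unlabelled methylene carbon that carries a methoxy group. C8 links the ketone to boron: its bonds run to C3, to B4 and to its two hydrogens. B4 has three neighbours, C8 and two methyl groups. O5 is bonded to C3 alone. The chain is open, the molecule holds no ring, and no atom carries a formal charge.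

Now the four changes, all among the four labelled atoms. B4-O5 forms between the boron and the carbonyl oxygen, two atoms that share no bond in the reactant. B4-C8 breaks. C8-C3 rises to a double bond. C3-O5 drops to a single bond. The two methyl groups stay on B4, the methoxymethyl group stays on C3, and the two hydrogens stay on C8.

The product is a boron enolate: O5 is now bonded to both C3 and B4, and C8 is a terminal methylene end joined to C3 by the new double bond. Boron has three neighbours here as well, and the product is also open-chain and uncharged.

Gas phase, electronic energies, barriers from the reactant at its lowest located minimum; the geometries come from B3LYP-D3(BJ)/def2-SVP. 11.1 kcal/mol at B3LYP-D3(BJ)/def2-SVP, 12.5 kcal/mol at B3LYP-D3(BJ)/def2-TZVP: this step's barrier moves by +1.4 kcal/mol between the two. Of its class 59 steps are computed alike: for them that move has a median of +1.4 kcal/mol, and eight of ten lie between +0.7 kcal/mol and +1.7 kcal/mol: this step lies inside that span. For a next step of this class computed alike: add the class's median to the barrier at B3LYP-D3(BJ)/def2-SVP and allow for 0.7 kcal/mol: in eight of ten or more of these steps the sum lay that near the barrier at B3LYP-D3(BJ)/def2-TZVP. On this step itself 11.1 kcal/mol with the median added gives 12.5 kcal/mol, 0.0 kcal/mol from the 12.5 kcal/mol at B3LYP-D3(BJ)/def2-TZVP: within that allowance; without the median added the miss is 1.4 kcal/mol; this step is itself among the 59 steps counted.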